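`N#CC[N:7]=[N+:8]=[N-:6].CCO[C:2]#[CH:9]`

Two bonds have to be made here: N7-C2 forms and N6-C9 forms. No bond of the starting molecules is lost outright. The azide is `N#CC[N:7]=[N+:8]=[N-:6]`, and its three nitrogens N7, N8 and N6 stand in a row, with N7 carrying the cyanomethyl group. The alkyne is `CCO[C:2]#[CH:9]`, in which C2 bears the ethoxy group and C9 a hydrogen. The product is `CCO[c:2]1[n:7](CC#N)[n:8][n:6][cH:9]1`, a ring of five atoms as drawn.

How do the reacting atoms meet? N7 goes to the carbon with the ethoxy group, N6 to the carbon with the hydrogen. In the calculation the reacting atoms form a ring of five atoms at the saddle point: N7, N8, N6, C9 and C2.

At which level were the structures found? The saddle point and the minima on both sides were optimised at B3LYP-D3(BJ)/def2-SVP in the gas phase. Every other level named below is a single point on those geometries.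

What has to be fixed before any energy is named? The convention of the text is this: barriers are counted from the separated molecules; unless something else is named they are given in electronic energy, in the gas phase, at B3LYP-D3(BJ)/def2-SVP.

Two things remain open. What does a change of level do to the barrier of this one saddle point? And how high is the barrier at each level?

The shifts are taken up ahead of the barriers, beginning with the level that carries the other double-zeta basis set and no dispersion term in its name. For this saddle point, set against B3LYP-D3(BJ)/def2-SVP, B3LYP/6-31G(d)//B3LYP-D3(BJ)/def2-SVP raises the barrier, counted from the separated molecules, by 4.4 kcal/mol, both in electronic energy in the gas phase.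

Next is the level that keeps the name of the geometry's own and exchanges only the basis set. Here, set against B3LYP-D3(BJ)/def2-SVP, B3LYP-D3(BJ)/def2-TZVP//B3LYP-D3(BJ)/def2-SVP raises the barrier, counted from the separated molecules, by 4.0 kcal/mol, both in electronic energy in the gas phase.

How high, then, is the barrier itself at each of the three levels? The computed values are taken in one sentence: on the geometries optimised at B3LYP-D3(BJ)/def2-SVP, the saddle point's and those of the minima on both sides, the barrier in electronic energy above the separated molecules in the gas phase comes to 11.5 kcal/mol at B3LYP-D3(BJ)/def2-SVP, 15.9 kcal/mol at B3LYP/6-31G(d) and 15.5 kcal/mol at B3LYP-D3(BJ)/def2-TZVP.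

What does the ring closure give back once both new bonds are made? At the geometry's own level the calculation finds a -81.0 kcal/mol reaction energy in electronic energy between the separate, relaxed molecules of the two sides at B3LYP-D3(BJ)/def2-SVP in the gas phase. The first single point yields a -77.4 kcal/mol reaction energy in electronic energy between the separate, relaxed molecules of the two sides at B3LYP/6-31G(d)//B3LYP-D3(BJ)/def2-SVP in the gas phase. The second single point comes out as a -72.9 kcal/mol reaction energy in electronic energy between the separate, relaxed molecules of the two sides at B3LYP-D3(BJ)/def2-TZVP//B3LYP-D3(BJ)/def2-SVP in the gas phase.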